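In `[CH:6]#[N+:5][S-:8].COC[C:4](c1ncco1)=[O:3]>>COC[C@:4]1(c2ncco2)[S:8][N:5]=[CH:6][O:3]1` the bonds to be made are C6-O3 and S8-C4. Two bonds of the starting materials stay in place with one bond order less as drawn: C6-N5 drops from a triple to a double bond, and O3-C4 drops to a single bond. No bond breaks outright.

The step drawn here, read from left to right, is a 1,3-dipolar cycloaddition of a nitrile sulfide to a carbonyl group.

Take the small partner. Its three heavy atoms are connected as C6, N5, S8. C6 carries one hydrogen and no other group. N5 carries the formal positive charge and S8 the formal negative charge, and the sulfur has no neighbour but N5. The two ends of this unit are therefore C6 and S8, and these are the atoms that take up new bonds.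

The other partner is a ketone. Its carbonyl carbon C4 holds O3 and two groups. One is a methoxymethyl group, whose methylene carbon is bonded to C4 and carries the methoxy oxygen. The other is an oxazole ring, joined to C4 through the ring carbon that stands between the ring nitrogen and the ring oxygen. O3 carries no substituent, and C4 carries no hydrogen.

The pairing as drawn is definite: the hydrogen-bearing carbon C6 bonds to the oxygen O3, and the sulfur S8 bonds to the carbon C4. Counting neighbours atom by atom, C6 goes from two to three, S8 from one to two, O3 from one to two and C4 from three to four. N5 stays with its two neighbours, C6 and S8, and takes up no new bond.

In the product a five-membered ring runs C4, S8, N5, C6, O3 and back to C4. N5 and C6 are joined by the double bond of that ring, and C6 still carries its hydrogen. The formal charges are gone. C4 is now a saturated ring carbon with four different neighbours: S8, O3, the methoxymethyl group and the oxazole ring. It is drawn as a stereocentre. The oxazole ring and the methoxy group appear unchanged on the product side.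

At B3LYP-D3(BJ)/def2-SVP in the gas phase: electronic energies, counted from the complex of the two partners; a bond's progress is the share made of its change in Wiberg bond order between the path's two ends.

The step has a barrier of 8.4 kcal/mol and a reaction energy of -27.2 kcal/mol.

At the saddle point C6-O3 measures 1.98 Å (bond order 0.30) and S8-C4 measures 2.62 Å (bond order 0.29).

There the two forming bonds have come 29% of their way on the mean; in its class, 56 steps computed alike, the median is 32% and eight of ten lie between 29% and 34%: this step lies at the lower edge of that span, within a point of its end.

Of these steps the half with a reaction energy of -23.5 kcal/mol or under has its saddle points at a median of 31%, the other half at 32%: within a point of each other: in this class the two halves do not part; this step is of the more downhill half.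

Beside two other classes computed alike, from the most downhill on, each with its median reaction energy and the median of how far the bonds have come at its saddle points: 78 steps of the kind an oxidation of a sulfide or thiophene at sulfur by a peracid: -41.9 kcal/mol, 26%; this step's own class, 56 steps: -23.5 kcal/mol, 32%; 201 steps of the kind a loss of carbon dioxide from a 1,3,4-oxathiazol-2-one to a nitrile sulfide: +8.4 kcal/mol, 62%.

A next step of this step's class has 3 points to allow for around the class's median: eight of ten or more of its steps keep within that. With the geometries unchanged, a better level, ωB97M-V/def2-TZVP, gives this step a reaction energy of -36.3 kcal/mol. At ωB97M-V/def2-TZVP the median reaction energy for this step's class would be about -36 kcal/mol in place of -23.5 kcal/mol. At ωB97M-V/def2-TZVP the median reaction energy for the oxidation of a sulfide or thiophene at sulfur by a peracid would be about -52 kcal/mol in place of -41.9 kcal/mol. At ωB97M-V/def2-TZVP the median reaction energy for the loss of carbon dioxide from a 1,3,4-oxathiazol-2-one to a nitrile sulfide would be about +17 kcal/mol in place of +8.4 kcal/mol.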